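I start with the atoms that react. In `[CH:1]#[N+:8][NH-:6]`, C1 carries one hydrogen and is triple-bonded to N8. N8 bears the positive charge. N6, its neighbour, bears the negative charge and one hydrogen. In `COC[C:4]1=[CH:7]CCC1`, C4 and C7 are the two ends of the ring double bond. C4 carries the methoxymethyl group and C7 carries one hydrogen. Both belong to a five-membered carbon ring.

Now I write the whole change: `[CH:1]#[N+:8][NH-:6].COC[C:4]1=[CH:7]CCC1>>COC[C@@:4]12CCC[C@@H:7]1[NH:6][N:8]=[CH:1]2`.

The step drawn here, read from left to right, is a 1,3-dipolar cycloaddition of a nitrile imine to an alkene.

I read the bonds off the product. Two bonds form: C1-C4 and N6-C7. C4-C7 drops to a single bond. C1-N8 is drawn double in the product. C4 now has four carbon neighbours and no hydrogen. The product holds a new five-membered ring made of C1, C4, C7, N6 and N8, and it shares C4 and C7 with the old carbon ring.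

At the saddle point, the reacting atoms form a ring of five atoms. The saddle point and the minima on both sides were optimised at B3LYP-D3(BJ)/def2-SVP in gas phase. Each other level is a single point on those structures.

So I have three questions. How high is the barrier to this ring closure? What happens to that number at each other level? Which way does each shift go, and by how much?

Here the level is B3LYP-D3(BJ)/def2-SVP in the gas phase, energies are told in electronic energy and a barrier is measured from the separated molecules, save where something else is named.

I begin with the level that keeps the same basis set: in electronic energy in the gas phase, the change from B3LYP-D3(BJ)/def2-SVP to B3LYP/def2-SVP//B3LYP-D3(BJ)/def2-SVP raises the barrier, counted from the separated molecules, by 7.8 kcal/mol.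

Next I take a level with another basis set: in electronic energy in the gas phase, the change from B3LYP-D3(BJ)/def2-SVP to B3LYP-D3(BJ)/6-31G(d)//B3LYP-D3(BJ)/def2-SVP moves the barrier, counted from the separated molecules, by 0.9 kcal/mol: the two values count as about the same.

Then I change functional and basis set at once: in electronic energy in the gas phase, the change from B3LYP-D3(BJ)/def2-SVP to M06-2X/def2-TZVP//B3LYP-D3(BJ)/def2-SVP raises the barrier, counted from the separated molecules, by 5.1 kcal/mol.

I have the shifts, and I take the levels in the same order for the barriers themselves. How high is each one? Keeping the structures of the saddle point and of the minima on both sides as B3LYP-D3(BJ)/def2-SVP gave them, the barrier in electronic energy above the separated molecules in the gas phase is 4.2 kcal/mol at B3LYP-D3(BJ)/def2-SVP, 12.0 kcal/mol at B3LYP/def2-SVP, 3.3 kcal/mol at B3LYP-D3(BJ)/6-31G(d) and 9.3 kcal/mol at M06-2X/def2-TZVP.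

Now the reaction energies. I start from the level of the geometry, and the calculation gives a reaction energy of -64.8 kcal/mol between the separate, relaxed molecules of the two sides, in electronic energy at B3LYP-D3(BJ)/def2-SVP in the gas phase.

Next comes a reaction energy of -57.9 kcal/mol between the separate, relaxed molecules of the two sides, in electronic energy at B3LYP/def2-SVP//B3LYP-D3(BJ)/def2-SVP in the gas phase.

Then I have a reaction energy of -65.4 kcal/mol between the separate, relaxed molecules of the two sides, in electronic energy at B3LYP-D3(BJ)/6-31G(d)//B3LYP-D3(BJ)/def2-SVP in the gas phase.

Finally, I reach a reaction energy of -66.0 kcal/mol between the separate, relaxed molecules of the two sides, in electronic energy at M06-2X/def2-TZVP//B3LYP-D3(BJ)/def2-SVP in the gas phase.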